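`c1c([c:1]([NH:3][C:6](=[O:8])[c:5]2[cH:7]cc(-c3ccccc3)cc2)[cH:4]s1)C(O)=O`

A thiophene ring carries a carboxylic acid on one carbon and, on the neighbouring carbon C1, the amide nitrogen N3. The amide carbonyl carbon C6 is bonded to C5 of a benzene ring, and that ring holds a phenyl group on the carbon opposite C5. The molecule is `c1c([c:1]([NH:3][C:6](=[O:8])[c:5]2[cH:7]cc(-c3ccccc3)cc2)[cH:4]s1)C(O)=O`.

The step is a rotation about the bond from carbon to nitrogen in an N-aryl amide. The moving bond is C6-N3, with O8 and C5 on its carbon end and H3 and C1 on its nitrogen end. Both energies and geometries were produced by OrbMol v2 (a neural network potential). The thiophene ring enters the motion through C1, which is flanked by C4 on one side and by the ring carbon bearing the acid group on the other. The benzene ring enters through C5, with C7 as one of its neighbouring ring atoms. A turn about C6-N3 therefore carries the whole thiophene half around the biphenyl half, and O8 serves as the reference point at both ends.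

The drawing leaves several matters open. Which group on N3 lies beside O8 at each end of the motion? What happens to the bond C6-N3 and to the geometry at N3 on the way up? Do the neighbouring bonds N3-C1 and C6-C5 stay still while the amide turns? What does the passage cost in energy?

C1 and H3 trade places: C1 is on the side of O8 in the starting form, H3 in the final form. The torsions trace the course of the turn. At the top of the barrier the dihedral angle O8-C6-N3-H3 comes to 69°; it is about 175° in the starting form and about 10° in the final form. The torsion angle O8-C6-N3-C1 is about 0° in the starting form, -65° at the top of the barrier and about -160° in the final form. At the top of the barrier both groups on N3 lean toward O8, one on each face of the carbonyl plane. The bonds and the angles at nitrogen follow. At the top of the barrier C6-N3 is 1.44 Å; it is 1.37 Å in the starting form and 1.38 Å in the final form. The sum of the three bond angles at N3 moves from 360° through about 345° at the top of the barrier to 359°. In the starting form C6-O8 is 1.22 Å, at the top of the barrier 1.20 Å, in the final form 1.21 Å. The neighbouring bonds take part too. C6-C5 turns as well on the way, and the departure from flat about C6-C5 passes from about 15° in the starting form to about 5° at the top of the barrier and to about 50° in the final form. The departure from flat about N3-C1 is about 0° in the starting form, about 30° at the top of the barrier and about 15° in the final form.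

Barriers count from the starting minimum, in gas-phase electronic energy. The passage from the first minimum requires a barrier of 16.8 kcal/mol. The path was followed from a single initial conformer. The second minimum sits 7.2 kcal/mol above the first. Only one of the two paths over the top was followed. The final form is held by a barrier of 9.6 kcal/mol for the way back. The potential approximates ωB97M-V/def2-TZVPD.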